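`O=C[CH2:4][N:9]1C[CH2:1]1`

The bonds of this step change within a ring of five atoms at the saddle point: H4, C4, N9, C1 and H1. In the reactant `O=C[CH2:4][N:9]1C[CH2:1]1`, C4 is the methylene carbon between the aldehyde group and the nitrogen N9, and C1 is a carbon of the three-membered ring that holds N9. Each of these two carbons gives up a hydrogen. C4-H4 breaks, C1-H1 breaks, and H4-H1 forms, so that dihydrogen `[H][H]` leaves. What remains is `[O-]C=[CH:4][N+:9]1=[CH:1]C1`, drawn with a positive formal charge on N9 and a negative one on the oxygen; in this drawing N9-C1 rises to a double bond, while C4 becomes doubly bonded to the former carbonyl carbon, whose bond to the oxygen drops to a single bond.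

The whole reaction reads `O=C[CH2:4][N:9]1C[CH2:1]1>>[H][H].[O-]C=[CH:4][N+:9]1=[CH:1]C1`. The saddle point and the minima on both sides of it were optimised at B3LYP-D3(BJ)/def2-SVP, and every other level treated below is a single point on those geometries. Two questions are open. How high is the barrier to this loss of dihydrogen? And by how much does the number differ when another level is applied to the same structures?

A convention is needed for the energies: the level is B3LYP-D3(BJ)/def2-SVP in the gas phase and the energies are given in electronic energy, unless something else is named; a barrier is counted from the minimum at the reactant end of the path.

As to the height of the saddle point, on the geometries optimised at B3LYP-D3(BJ)/def2-SVP, the saddle point's and those of the minima on both sides, the barrier in electronic energy above the minimum at the reactant end of the path in the gas phase comes to 73.6 kcal/mol at B3LYP-D3(BJ)/def2-SVP, 83.7 kcal/mol at M06-2X/def2-TZVP and 84.5 kcal/mol at ωB97M-V/def2-TZVP.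

The energy of the products' side is a separate matter. The geometry's own level yields a 57.5 kcal/mol reaction energy in electronic energy between the minima at the two ends of the path at B3LYP-D3(BJ)/def2-SVP in the gas phase. The first single-point level gives a 62.9 kcal/mol reaction energy in electronic energy between the minima at the two ends of the path at M06-2X/def2-TZVP//B3LYP-D3(BJ)/def2-SVP in the gas phase. From the second single-point level comes a 67.0 kcal/mol reaction energy in electronic energy between the minima at the two ends of the path at ωB97M-V/def2-TZVP//B3LYP-D3(BJ)/def2-SVP in the gas phase.

There remain the differences in the barrier against the level of the geometry, taken in the same order. For the first of them, set against B3LYP-D3(BJ)/def2-SVP, M06-2X/def2-TZVP//B3LYP-D3(BJ)/def2-SVP raises the barrier, counted from the minimum at the reactant end of the path, by 10.1 kcal/mol, both in electronic energy in the gas phase. For the other, set against B3LYP-D3(BJ)/def2-SVP, ωB97M-V/def2-TZVP//B3LYP-D3(BJ)/def2-SVP raises the barrier, counted from the minimum at the reactant end of the path, by 10.8 kcal/mol, both in electronic energy in the gas phase.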